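Before any number, what does the drawing itself show? The step is `CC(C)(C)[C:8]#[CH:2].C[S:1][OH:6]>>CC(C)(C)[C:8](=[CH2:2])[S@:1](C)=[O:6]`. On the alkyne, C8 carries the tert-butyl group and C2 carries one hydrogen, so C2 is the terminal carbon of the triple bond. On the other partner, S1 carries a methyl group and O6, and O6 carries H6. In the product the sulfur is bonded to C8, the carbon next to the tert-butyl group, and C2 has become a methylene end. C2-H6 forms, C8-S1 forms and O6-H6 breaks: two new bonds, one lost. C2-C8 is drawn triple on the left and double on the right, and S1-O6 single on the left and double on the right.

As drawn, from left to right, this step is a syn addition of a sulfenic acid to an alkyne over five centres, giving the vinyl sulfoxide.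

A sceptic asks what "the barrier" of this step refers to. Counted from which starting point? Obtained at which level? How far does the number move when either of these changes?

A convention has to be named before any energy: unless something else is named, an energy here is an electronic energy at ωB97M-V/def2-TZVP on geometries from B3LYP-D3(BJ)/def2-SVP in the gas phase and a barrier is counted from the separated molecules. On that footing the calculation gives a 13.1 kcal/mol barrier at ωB97M-V/def2-TZVP//B3LYP-D3(BJ)/def2-SVP in the gas phase, in electronic energy, above the separated molecules. The two partners also form a complex, and that is a starting point of its own. Counting from there, the saddle point stands at a 19.8 kcal/mol barrier at ωB97M-V/def2-TZVP//B3LYP-D3(BJ)/def2-SVP in the gas phase, in electronic energy, above the complex of the two partners.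

What separates the two zeros at the level that built the geometries? Counted from the complex of the two partners the barrier in electronic energy at B3LYP-D3(BJ)/def2-SVP in the gas phase is 10.3 kcal/mol higher than counted from the separated molecules. The depth of the complex is no sharp number here: in a double-zeta basis close partners borrow each other's basis functions, and that lowers both the complex and the transition state by a few kcal/mol against the separated molecules.

Next comes the level of theory: what happens to the count from the separated molecules when the level is exchanged? One set of structures, the saddle point and the minima on both sides as optimised at B3LYP-D3(BJ)/def2-SVP, gives a barrier in electronic energy above the separated molecules in the gas phase of 6.8 kcal/mol at B3LYP-D3(BJ)/def2-SVP, 12.3 kcal/mol at M06-2X/6-31G(d), 4.5 kcal/mol at PBE0-D3(BJ)/def2-SVP, 15.8 kcal/mol at ωB97X-D/6-311+G(d,p) and 13.1 kcal/mol at ωB97M-V/def2-TZVP.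

What does each exchange amount to, taken one at a time? With B3LYP-D3(BJ)/def2-SVP as the reference, M06-2X/6-31G(d)//B3LYP-D3(BJ)/def2-SVP gives a barrier, counted from the separated molecules, that is 5.5 kcal/mol higher, in electronic energy in the gas phase. Next, with B3LYP-D3(BJ)/def2-SVP as the reference, PBE0-D3(BJ)/def2-SVP//B3LYP-D3(BJ)/def2-SVP gives a barrier, counted from the separated molecules, that is 2.3 kcal/mol lower, in electronic energy in the gas phase. Then, with B3LYP-D3(BJ)/def2-SVP as the reference, ωB97X-D/6-311+G(d,p)//B3LYP-D3(BJ)/def2-SVP gives a barrier, counted from the separated molecules, that is 9.0 kcal/mol higher, in electronic energy in the gas phase.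

One question remains: where does the step lead, once the vinyl sulfoxide has formed?

The calculation finds a reaction energy of -21.6 kcal/mol at ωB97M-V/def2-TZVP//B3LYP-D3(BJ)/def2-SVP in the gas phase, in electronic energy, between the minima at the two ends of the path. The step has a reaction energy of -14.0 kcal/mol at B3LYP-D3(BJ)/def2-SVP in the gas phase, in electronic energy, between the minima at the two ends of the path.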